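What sits on and around the reacting atoms? In `COC(=O)[C:4]1=[C:7](OC(C)=O)[CH2:1][O:8][C:2](=O)[CH2:3]1` the ester group stands on C4 and the acetoxy group on C7, and these two carbons are joined by the ring double bond. C1 is a methylene that links C7 to the ring oxygen O8. C3 is a methylene that links C4 to the carbonyl carbon C2, and C2 is bonded to O8.

What does the step do to this ring? The reaction as drawn is `COC(=O)[C:4]1=[C:7](OC(C)=O)[CH2:1][O:8][C:2](=O)[CH2:3]1>>COC(=O)[C:4]([C:7](OC(C)=O)=[CH2:1])=[CH2:3].O=[C:2]=[O:8]`. As drawn, from left to right, this step is a retro-hetero-Diels-Alder loss of carbon dioxide from a 3,6-dihydro-2-pyranone to a diene. Two bonds break, C3-C2 and C1-O8. C3-C4 and C7-C1 each rise to a double bond, C4-C7 drops to a single bond, and O8-C2 rises to a double bond.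

How high is the climb, judged from the structures alone? The forecaster pictured one cyclic transition state for the whole change. It reasoned that the ester group and the acetoxy group would ease the climb through push and pull across the forming diene. It argued that a barrier would still remain, since two ring bonds would have to break before the new double bonds were fully made.

And the balance of the step? The forecaster reasoned that carbon dioxide and a conjugated diene would offset much of the cost of the two broken bonds. It expected the products to lie above the reactant in electronic energy.

Now the calculation. Unless something else is named, an energy here is an electronic energy at ωB97M-V/def2-TZVP on geometries from B3LYP-D3(BJ)/def2-SVP in the gas phase, and a barrier is counted from the reactant at its lowest located minimum.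

The saddle point stands at a barrier of 51.2 kcal/mol in electronic energy above the reactant at its lowest located minimum at ωB97M-V/def2-TZVP//B3LYP-D3(BJ)/def2-SVP in the gas phase. For the height of this climb, the blind forecast of 38.0 kcal/mol for the barrier in electronic energy above the reactant at its lowest located minimum at ωB97M-V/def2-TZVP//B3LYP-D3(BJ)/def2-SVP in the gas phase was 13.2 kcal/mol too low.

From where is that count made? The minimum at the reactant end of the path is a starting point of its own, and from there the calculation gives a barrier of 51.2 kcal/mol in electronic energy above the minimum at the reactant end of the path at ωB97M-V/def2-TZVP//B3LYP-D3(BJ)/def2-SVP in the gas phase.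

What does the level of theory do to the figure? Keeping the structures of the saddle point and of the minima on both sides as B3LYP-D3(BJ)/def2-SVP gave them, the barrier in electronic energy above the reactant at its lowest located minimum in the gas phase is 45.5 kcal/mol at B3LYP-D3(BJ)/def2-SVP, 54.6 kcal/mol at M06-2X/6-31G(d), 49.7 kcal/mol at ωB97X-D/6-311+G(d,p), 53.9 kcal/mol at ωB97X-D/def2-SVP and 51.2 kcal/mol at ωB97M-V/def2-TZVP. Set against the level of the geometries, going from B3LYP-D3(BJ)/def2-SVP to M06-2X/6-31G(d)//B3LYP-D3(BJ)/def2-SVP, in electronic energy in the gas phase, raises the barrier, counted from the reactant at its lowest located minimum, by 9.1 kcal/mol. The second comparison runs the same way: going from B3LYP-D3(BJ)/def2-SVP to ωB97X-D/def2-SVP//B3LYP-D3(BJ)/def2-SVP, in electronic energy in the gas phase, raises the barrier, counted from the reactant at its lowest located minimum, by 8.4 kcal/mol. The third completes the set: going from B3LYP-D3(BJ)/def2-SVP to ωB97X-D/6-311+G(d,p)//B3LYP-D3(BJ)/def2-SVP, in electronic energy in the gas phase, raises the barrier, counted from the reactant at its lowest located minimum, by 4.1 kcal/mol.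

Where does the step lead? The step closes with a reaction energy in electronic energy between the minima at the two ends of the path at ωB97M-V/def2-TZVP//B3LYP-D3(BJ)/def2-SVP in the gas phase that comes to -0.5 kcal/mol. The path also carries a reaction energy in electronic energy between the minima at the two ends of the path at B3LYP-D3(BJ)/def2-SVP in the gas phase that comes to -0.5 kcal/mol. The calculation adds a reaction energy in electronic energy between the separate, relaxed molecules of the two sides at ωB97M-V/def2-TZVP//B3LYP-D3(BJ)/def2-SVP in the gas phase that comes to 3.9 kcal/mol. The blind forecast of 8.0 kcal/mol for the reaction energy in electronic energy between the separate, relaxed molecules of the two sides at ωB97M-V/def2-TZVP//B3LYP-D3(BJ)/def2-SVP in the gas phase was 4.1 kcal/mol too high.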